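In the open-chain reactant `C/[CH:7]=[CH:6]\[CH:8]=[C:1](N)N` four carbon atoms run in a row: C1, C8, C6 and C7. C1 is one end of the chain and bears two amino groups; C7 is the other end and bears a methyl group and a hydrogen atom. C8 and C6, the inner pair, each carry a hydrogen atom only. As drawn, C1-C8 and C6-C7 are double bonds, and C8-C6 is the single bond between them. The methyl group and C8 lie on the same side of the C6-C7 double bond, as the drawn stereodescriptors show.

The product `C[CH:7]1[C:1](N)(N)[CH:8]=[CH:6]1` holds the same four carbon atoms in a ring. C1-C7 forms, joining the two ends of the chain. C1-C8 drops to a single bond, C8-C6 rises to a double bond, and C6-C7 drops to a single bond. C1 ends as a saturated carbon atom with both amino groups still on it, next to C7 with its methyl group. At the saddle point the reacting atoms form a ring of four atoms.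

The saddle point and the minima on both sides of it were optimised at B3LYP-D3(BJ)/def2-SVP in the gas phase; every other level enters as a single point on those structures. Two questions are open. How high is the climb from the open chain to the saddle point? How much does that number move when the level changes? One convention comes before the energies: barriers are counted from the minimum at the reactant end of the path; unless something else is named they are given in electronic energy, in the gas phase, at B3LYP-D3(BJ)/def2-SVP.

For the geometry's own level the calculation gives a barrier of 49.8 kcal/mol in electronic energy above the minimum at the reactant end of the path at B3LYP-D3(BJ)/def2-SVP in the gas phase. The next level yields a barrier of 50.8 kcal/mol in electronic energy above the minimum at the reactant end of the path at B3LYP/def2-SVP//B3LYP-D3(BJ)/def2-SVP in the gas phase. Then comes a barrier of 52.7 kcal/mol in electronic energy above the minimum at the reactant end of the path at M06-2X/def2-TZVP//B3LYP-D3(BJ)/def2-SVP in the gas phase. The fourth level gives a barrier of 50.9 kcal/mol in electronic energy above the minimum at the reactant end of the path at ωB97M-V/def2-TZVP//B3LYP-D3(BJ)/def2-SVP in the gas phase.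

The reaction energies are taken in the same order of levels. The calculation gives a reaction energy of 20.6 kcal/mol in electronic energy between the minima at the two ends of the path at B3LYP-D3(BJ)/def2-SVP in the gas phase. Next comes a reaction energy of 21.0 kcal/mol in electronic energy between the minima at the two ends of the path at B3LYP/def2-SVP//B3LYP-D3(BJ)/def2-SVP in the gas phase. The third level gives a reaction energy of 18.5 kcal/mol in electronic energy between the minima at the two ends of the path at M06-2X/def2-TZVP//B3LYP-D3(BJ)/def2-SVP in the gas phase. The fourth gives a reaction energy of 15.8 kcal/mol in electronic energy between the minima at the two ends of the path at ωB97M-V/def2-TZVP//B3LYP-D3(BJ)/def2-SVP in the gas phase.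

What remains is the shift of the barrier against the geometry's own level, again one level after another. Set against B3LYP-D3(BJ)/def2-SVP, B3LYP/def2-SVP//B3LYP-D3(BJ)/def2-SVP moves the barrier, counted from the minimum at the reactant end of the path, by 0.9 kcal/mol, which counts as about the same, both in electronic energy in the gas phase. Set against B3LYP-D3(BJ)/def2-SVP, M06-2X/def2-TZVP//B3LYP-D3(BJ)/def2-SVP raises the barrier, counted from the minimum at the reactant end of the path, by 2.8 kcal/mol, both in electronic energy in the gas phase. Set against B3LYP-D3(BJ)/def2-SVP, ωB97M-V/def2-TZVP//B3LYP-D3(BJ)/def2-SVP raises the barrier, counted from the minimum at the reactant end of the path, by 1.1 kcal/mol, both in electronic energy in the gas phase.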